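Question: how far can the median barrier of a class stand in for the barrier of one of its members, taken here for the hydrogen shift `N#C[C@@H]1[NH:1][CH2:5]1>>N#C[C@@H]1[NH2+:1][CH-:5]1`?

The answer starts from the drawings. The reactant `N#C[C@H]1[CH2:5][NH:1]1` is a ring of three atoms, one nitrogen and two carbons. One ring carbon bears a cyano group; the other ring carbon is C5, a methylene position. The ring nitrogen N1 carries one hydrogen of its own and is bonded directly to C5. In the product `N#C[C@H]1[CH-:5][NH2+:1]1` the ring and the cyano group stand as they did, but N1 now carries two hydrogens and a formal positive charge, while C5 keeps one hydrogen and carries a formal negative charge. Two bonds change. C5-H5 breaks. N1-H5 forms. The hydrogen H5 moves between two atoms that are themselves neighbours, so the reacting atoms N1, H5 and C5 close a ring of three atoms at the transition state. The product is drawn with separated formal charges on adjacent atoms, where the reactant is drawn with none.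

How high is the climb for this shift, and where does the path end? One convention comes in here: unless something else is named, an energy here is an electronic energy at ωB97M-V/def2-TZVP on geometries from B3LYP-D3(BJ)/def2-SVP in the gas phase, and a barrier is counted from the minimum at the reactant end of the path. For this reaction the calculation finds a 69.4 kcal/mol barrier in electronic energy above the minimum at the reactant end of the path at ωB97M-V/def2-TZVP//B3LYP-D3(BJ)/def2-SVP in the gas phase. The product end of the path lies at a reaction energy of 52.5 kcal/mol in electronic energy between the minima at the two ends of the path at ωB97M-V/def2-TZVP//B3LYP-D3(BJ)/def2-SVP in the gas phase. As for the place of the summit along the path, the saddle point is late.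

Now the class. By what do its members belong to it, and over which reactions are its numbers counted?

The class is defined by the bonds that form and break (N1-H5 forms, and C5-H5 breaks), by one reactant molecule and by the data set of Grambow, Pattanaik and Green, computed anew at B3LYP-D3(BJ)/def2-SVP; nothing else is shared by rule. The numbers of the class are counted over 52 of the reactions of this class from the data set of Grambow, Pattanaik and Green that we have computed anew, drawn by lot, each with a path of our own that joins its two ends.

The anchor is a median barrier of the class of 75.6 kcal/mol in electronic energy above the minimum at the reactant end of the path. It is a median, a statistic of the count. Beside it stands a median reaction energy of the class of 49.7 kcal/mol in electronic energy.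

What does the card say for the present reaction when this reaction is kept out of the count? Here the class card's estimate of 75.7 kcal/mol for the barrier in electronic energy above the minimum at the reactant end of the path at ωB97M-V/def2-TZVP//B3LYP-D3(BJ)/def2-SVP in the gas phase, made without this reaction, came out 6.3 kcal/mol too high. That estimate is a reading from the other members and is itself a statistic. How reliable is such a reading across the card? The test by leaving out gives a mean absolute error of 7.1 kcal/mol for the card's own estimate of the barrier in electronic energy (the median of the other members), each member left out in turn. In the same test, for 25% of the members the left-out estimate lies within two kcal/mol of the calculated barrier.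

The lengths of the two changing bonds remain. Where does H5 stand between C5 and N1 at the saddle points counted on the card? For the forming bond the card has a median N1-H5 length of 1.18 Å at the transition states of the class and a 10th-percentile N1-H5 length of 1.14 Å. For the breaking bond it has a 10th-percentile C5-H5 length of 1.35 Å. For the forming bond of this reaction, the class card's estimate of 1.19 Å for N1-H5 at the transition state, made without this reaction, came out 0.02 Å too long. For the breaking bond, the class card's estimate of 1.39 Å for C5-H5 at the transition state, made without this reaction, came out 0.01 Å too short. The optimised saddle point of this reaction itself has N1-H5 at 1.17 Å and C5-H5 at 1.40 Å at the transition state.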